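Which groups sit on the reacting atoms in `CC(=O)[CH:8]=[N+:9]=[N-:4].C[C:5]#[C:2]C1OCCO1>>CC(=O)[C@@H:8]1[N:9]=[N:4][C:5](C)=[C:2]1C1OCCO1`? C8 carries an acetyl group and one hydrogen, and N9 links it to the terminal N4. On the other partner, C5 carries a methyl group. C2 carries an acetal, a five-membered ring with two oxygens.

Which bonds have to change? C8-C2 forms and N4-C5 forms, so a five-membered ring closes. C8-N9 drops to a single bond, and C2-C5 drops to a double bond. As drawn, from left to right, this step is a 1,3-dipolar cycloaddition of a diazo compound to an alkyne.

What should these groups do to the barrier? The forecaster reasoned that the acetyl group would pull electron density out of the dipole. The dipole should then be less eager toward an alkyne that carries only a methyl and an acetal. The acetal should add some cost as C8 approaches C2. The forecaster expected a barrier above those of strongly matched partners.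

What should the whole step release? The forecaster expected a downhill reaction, with two strong new sigma bonds gained at the cost of the triple bond and the diazo unit. It also thought that the ring of the product would hold the energy release back.

How high is the saddle point? Unless something else is named, an energy here is an electronic energy at ωB97M-V/def2-TZVP on geometries from B3LYP-D3(BJ)/def2-SVP in the gas phase and a barrier is counted from the complex of the two partners. For this step the calculation finds a 23.2 kcal/mol barrier in electronic energy above the complex of the two partners at ωB97M-V/def2-TZVP//B3LYP-D3(BJ)/def2-SVP in the gas phase. The blind forecast of 22.0 kcal/mol for the barrier in electronic energy above the complex of the two partners at ωB97M-V/def2-TZVP//B3LYP-D3(BJ)/def2-SVP in the gas phase came out 1.2 kcal/mol too low, which counts as a hit.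

How does that height move as the kind of energy changes? Zero-point energy brings a 23.4 kcal/mol barrier in electronic energy with zero-point energy above the complex of the two partners at ωB97M-V/def2-TZVP//B3LYP-D3(BJ)/def2-SVP in the gas phase. Enthalpy comes next, with a 22.3 kcal/mol barrier in enthalpy above the complex of the two partners at ωB97M-V/def2-TZVP//B3LYP-D3(BJ)/def2-SVP in the gas phase. Free energy then gives a 26.4 kcal/mol barrier in free energy (harmonic, 1 atm) above the complex of the two partners at ωB97M-V/def2-TZVP//B3LYP-D3(BJ)/def2-SVP in the gas phase. The treatment of low modes after Grimme gives a 25.0 kcal/mol barrier in free energy (low modes after Grimme, 1 atm) above the complex of the two partners at ωB97M-V/def2-TZVP//B3LYP-D3(BJ)/def2-SVP in the gas phase.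

What remains is the standard state. The standard state of a free energy for a dissolved species is the fixed reference concentration to which that species is referred. With the harmonic treatment, that choice comes to a 26.4 kcal/mol barrier in free energy (harmonic, 1 M) above the complex of the two partners at ωB97M-V/def2-TZVP//B3LYP-D3(BJ)/def2-SVP in the gas phase. With the low modes after Grimme, it comes to a 25.0 kcal/mol barrier in free energy (low modes after Grimme, 1 M) above the complex of the two partners at ωB97M-V/def2-TZVP//B3LYP-D3(BJ)/def2-SVP in the gas phase.

Where does the step lead? The step shows a -41.5 kcal/mol reaction energy in electronic energy between the minima at the two ends of the path at B3LYP-D3(BJ)/def2-SVP in the gas phase. It also shows a -46.0 kcal/mol reaction energy in electronic energy between the minima at the two ends of the path at ωB97M-V/def2-TZVP//B3LYP-D3(BJ)/def2-SVP in the gas phase. On the energy of the whole step, the blind forecast of -38.0 kcal/mol for the reaction energy in electronic energy between the minima at the two ends of the path at ωB97M-V/def2-TZVP//B3LYP-D3(BJ)/def2-SVP in the gas phase came out 8.0 kcal/mol too high.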